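What does the barrier of `[H]/N=[CH:5]/[O:2]N(C)/[N:3]=[N:9]\[H]>>[H]/N=[CH:5]/[N+:3](N(C)[O-:2])=[N:9]/[H]` come to in two kinds of calculation, and what do I allow for on a next step of its kind?

C5-N3 has to be made and C5-O2 has to be broken. The steps of one class all share one pattern of changing bonds between the same elements; in this step a carbon-nitrogen bond forms and a carbon-oxygen bond breaks; the members are steps that start from one molecule, taken from two public data sets and computed anew. For the class it counts which bonds change and which of them share an atom, nothing else in the molecule; no member has more than 10 non-hydrogen atoms.

Let us walk along the reactant, which is a single open chain with seven non-hydrogen atoms and no formal charge on any atom. At one end stands a nitrogen bearing a hydrogen, double-bonded to C5. C5 carries one hydrogen and a single bond to O2. O2 is singly bonded to a nitrogen that bears a methyl group, and that same nitrogen is singly bonded to N3. N3 is double-bonded to N9, and N9, at the other end of the chain, bears one hydrogen. In the chain, O2 and the methyl-bearing nitrogen stand between C5 and N3. In the product, C5 is joined to N3 by the new single bond. N3 now has three neighbours, C5, N9 and the methyl-bearing nitrogen, and carries a formal positive charge. O2 is now bonded to the methyl-bearing nitrogen alone and carries a formal negative charge.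

On geometries from B3LYP-D3(BJ)/def2-SVP throughout: electronic energies in the gas phase, with barriers from the minimum at the reactant end of the path. This step's barrier reads 52.1 kcal/mol at M06-2X/def2-TZVP and 51.3 kcal/mol at ωB97M-V/def2-TZVP, a move by -0.8 kcal/mol. The class's own record, 120 steps computed alike: a median move of -2.3 kcal/mol, eight of ten from -3.1 kcal/mol to -0.2 kcal/mol: this step lies inside that span. The barrier at ωB97M-V/def2-TZVP of a next step computed alike is estimated by its barrier at M06-2X/def2-TZVP with the class's median added, give or take 2.1 kcal/mol: eight of ten or more of the counted steps lay inside. Two distances for this step: 0.8 kcal/mol between its barriers at M06-2X/def2-TZVP and at ωB97M-V/def2-TZVP as they stand, 1.5 kcal/mol once the median is added (49.8 kcal/mol): the latter is within the allowance; on this step the median added makes the miss larger, not smaller. The 120 steps counted include this step.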